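`[CH:2]#[CH:3].COCO[BH:4]OCOC>>COCO[B:4](OCOC)[CH:2]=[CH2:3]`

`[CH:2]#[CH:3].C1CC1O[BH:4]OC1CC1>>C1CC1O[B:4](OC1CC1)[CH:2]=[CH2:3]`

Each of the two reactions drawn here, read from left to right, is a hydroboration of an alkyne by a free monomeric borane, boron and hydrogen adding to one side over four centres.

Both reactions start from the same alkyne, ethyne, whose carbons C2 and C3 are joined by a triple bond and carry one hydrogen atom each. Both boranes also hold the same reacting centre: B4 bears H4 and two oxygen atoms. In the methoxymethyl member and the cyclopropyl member alike, C2-B4 forms, C3-H4 forms and B4-H4 breaks. C2-C3, drawn as a triple bond in the alkyne, is drawn as a double bond in the product. The two members differ in one group, which occurs twice in each borane, once on each oxygen atom. In the methoxymethyl member it is a methoxymethyl group: a methylene carbon bonded to the borane oxygen and to a second oxygen, which in turn carries a methyl group. In the cyclopropyl member it is a cyclopropyl group, a ring of three carbon atoms attached through one ring carbon to the borane oxygen. In both members the group stands on an oxygen atom next to B4; that oxygen neither gains nor loses a bond. Each product is a vinylboronic ester, with boron on a carbon-carbon double bond and both oxygen substituents still in place.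

At 1.0 kcal/mol or less a gap counts as too close to call; one set of geometries, from the gas phase, serves both media; every barrier below is an electronic energy at B3LYP-D3(BJ)/def2-SVP; both members' barriers are counted from the separated molecules.

For the methoxymethyl member the barrier in the gas phase is 26.9 kcal/mol, for the cyclopropyl member it is 29.6 kcal/mol; the methoxymethyl member's is the lower by 2.7 kcal/mol.

In a conductor-like polarizable continuum model of toluene the barrier is 26.7 kcal/mol for the methoxymethyl member and 28.8 kcal/mol for the cyclopropyl member; the gap is 2.1 kcal/mol, and the lower barrier is the methoxymethyl member's.

Set against the gas phase, the conductor-like model of toluene moves the methoxymethyl member's barrier by -0.2 kcal/mol and the cyclopropyl member's by -0.8 kcal/mol: the gap (the cyclopropyl member's barrier less the methoxymethyl member's) goes from +2.7 kcal/mol to +2.1 kcal/mol and so moves by 0.6 kcal/mol.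

Among 37 counted pairs that 43 reactions of the class form, the same change of medium moves a barrier by 0.6 kcal/mol in the median and a pair's gap by 0.2 kcal/mol, sizes without sign; eight of ten gaps move by 0.6 kcal/mol or less; counted over the 30 pairs whose gap is called in the gas phase: the same order in the conductor-like model of toluene in 30, the other order in none, too close to call in none; this pair is among those counted.

With a further pair of the class in view, take the gap in the gas phase as the estimate of the gap in the conductor-like model of toluene, usually to within 0.6 kcal/mol; against a gap's 0.2 kcal/mol, a barrier's own median move is 0.6 kcal/mol: twice as much or more; the 0.6 kcal/mol comes from the spread of the gaps' moves and says nothing of the error of the continuum model.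

This pair's gap moves by 0.6 kcal/mol, within the allowance of 0.6 kcal/mol; and the order stands: the lower barrier is the methoxymethyl member's in the gas phase and in the conductor-like model of toluene.

How often such an estimate holds was counted on some computed cases of the class; for further cases it may hold less often.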